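`C=[C:1]=[CH:8][CH:6](CC)[C:7](C)=O`

What happens to the bonds in this rearrangement of one molecule, and how high is its barrier? The ring of reacting atoms at the saddle point has four atoms, C1, C8, C6 and C7, and the reaction is `C=[C:1]=[CH:8][CH:6](CC)[C:7](C)=O>>C=[C:1]([C:7](C)=O)/[CH:8]=[CH:6]\CC`. A carbon-carbon bond forms, a carbon-carbon bond breaks, a carbon-carbon single bond becomes a double bond and a carbon-carbon double bond becomes a single bond: this pattern the step shares with the other members of its class, steps that start from one molecule, all from two public data sets, all recomputed at one level. The class takes in which changing bonds share an atom and leaves out all else in a structure; in size the members go up to 10 non-hydrogen atoms. The reactant is a ketone that carries an allene on the carbon next to its carbonyl group. The carbonyl carbon, C7, bears a methyl group and the oxygen, and its third bond runs to C6. C6 is a saturated carbon with one hydrogen, an ethyl group and C8. C8 bears one hydrogen and is double-bonded to C1, the central carbon of the allene, which has no hydrogen and is double-bonded at its other side to a terminal methylene group. The acetyl group changes its point of attachment from C6 to the central allene carbon: C7-C6 breaks and C7-C1 forms in the same step. C8-C6 rises to a double bond and C1-C8 drops to a single bond. The product is a ketone with a conjugated diene: C1 now bears the acetyl group, and the new double bond joins C8 and C6, each with one hydrogen, with the ethyl group on C6 drawn cis to C1. Both barriers count from the minimum at the reactant end of the path, at B3LYP-D3(BJ)/def2-SVP in the gas phase, with geometries and harmonic frequencies of that level; in this class one molecule passes through the saddle point. The zero-point energy is the vibrational energy left at absolute zero; the saddle point's share less the starting point's is added to the electronic barrier. The electronic barrier of this step, 61.4 kcal/mol, becomes 60.1 kcal/mol with zero-point energy: the correction amounts to -1.3 kcal/mol. 812 of this class's steps give a median correction of -2.6 kcal/mol; their middle four fifths span -3.5 kcal/mol to -1.4 kcal/mol; the step told here lies over that range. To estimate a further step of this class, take 2.6 kcal/mol off its electronic barrier and expect to be within 1.2 kcal/mol, as for at least four in five counted steps. The rule's answer for this step is 58.8 kcal/mol, the calculated barrier 60.1 kcal/mol; they part by 1.3 kcal/mol: outside the margin.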